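Note to self: read the drawing before touching anything else. Groups first, on the two partners of `C[N+:9](=[CH2:3])[N-:6]C(=O)C(F)(F)F.FC(F)(F)OC[C:7]#[CH:4]>>C[N:9]1[CH2:3][C:7](COC(F)(F)F)=[CH:4][N:6]1C(=O)C(F)(F)F`. In the first partner N9 carries a methyl group, a double bond to the methylene end C3 and the formal positive charge. Its neighbour N6 has the formal negative charge and carries the trifluoroacetyl group. In the second partner C4 is the terminal alkyne carbon and still has its hydrogen, while C7, the inner alkyne carbon, carries a methylene group whose oxygen leads on to a trifluoromethyl group.

The step drawn here, read from left to right, is a 1,3-dipolar cycloaddition of an azomethine imine to an alkyne.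

Both outer atoms of the azomethine imine react, C3 and N6, and N9 between them takes no new bond. Two bonds form: C3-C7 and N6-C4. C3-N9 drops to a single bond. C7-C4 is triple in the alkyne and double in the new compound. The product holds a five-membered ring. In it N9 keeps its methyl group, N6 keeps the trifluoroacetyl group and C7 keeps its side chain.

Conventions for everything from here on: unless the sentence names something else, read every energy as electronic energy at B3LYP-D3(BJ)/def2-SVP in the gas phase and every barrier as measured from the complex of the two partners. For the bonds, by bond order is meant the Wiberg bond order in the IAO basis.

The two distances to keep an eye on are C3-C7 and N6-C4. At 1% of the stretch of the path in which the bonds change, the electronic energy at B3LYP-D3(BJ)/def2-SVP in the gas phase is 5.5 kcal/mol above the complex of the two partners, with C3-C7 at 2.79 Å (bond order 0.06), N6-C4 at 2.55 Å (0.07).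

Where does the transition state lie? The transition state comes at 36% of the stretch of the path in which the bonds change. Is that transition state early or late? Early or late is judged here by the bond orders: on average the two forming bonds have come 26% of their way at the transition state (early under 40%, late over 60%), which makes it early; the place on the way, in per cent of the stretch, is a second measure. Along the path the bonds change in one stage.

How high is that transition state? The calculation gives a 10.8 kcal/mol barrier at B3LYP-D3(BJ)/def2-SVP in the gas phase, in electronic energy, above the complex of the two partners. Beside it stands a 13.8 kcal/mol barrier at ωB97M-V/def2-TZVP//B3LYP-D3(BJ)/def2-SVP in the gas phase, in electronic energy, above the complex of the two partners.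

Back to the same two distances, C3-C7 and N6-C4. At 99% of the stretch of the path in which the bonds change, the electronic energy at B3LYP-D3(BJ)/def2-SVP in the gas phase is 39.5 kcal/mol below the complex of the two partners, with C3-C7 at 1.53 Å (bond order 0.97), N6-C4 at 1.52 Å (1.00).

The path goes on beyond the point at 99% of that stretch: the energy there is still 17.5 kcal/mol above the minimum at the product end of the path. The calculation finds a reaction energy of -57.0 kcal/mol at B3LYP-D3(BJ)/def2-SVP in the gas phase, in electronic energy, between the minima at the two ends of the path.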